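Two reactions, each drawn with labels on the atoms that change, and each to be checked by hand before any calculation is allowed a say: the first reaction is `C[C:8]#[N:9].C[C:15](=[C:1]=N)[CH3:10]>>[H]/N=[C:1](\[C:8](C)=[N:9]/[H])[C:15](C)=[CH2:10]` and the second reaction is `C=[N:12][C:2]1=[N:5][CH2:4]1.N=[C:3]=[O:11]>>[H]/N=[C:3](\[O:11][CH2:4][C:2]#[N:5])[N:12]=C`.

Take the first reaction apart, and trust only what can be counted. One partner is `C[C:8]#[N:9]`, acetonitrile: a methyl group on a cyano group, with C8 as its carbon and N9 as its nitrogen. The other partner is `C[C:15](=[C:1]=N)[CH3:10]`, a ketenimine: C15 carries two methyl groups, and C1 stands between C15 and a terminal nitrogen with its hydrogen, doubly bonded to each. One of those methyl groups deserves a close look: its carbon is C10, and H10 is one of its hydrogens.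

Two bonds form. C1-C8 joins the central carbon of the ketenimine to the carbon of the cyano group, and H10-N9 puts the hydrogen on the nitrogen of the cyano group. One bond breaks: C10-H10. Three other bonds change their order. C15-C1 drops to a single bond. C10-C15 rises to a double bond. C8-N9, a triple bond at the start, is a double bond at the end. Is the account complete? Walk the six changing bonds from C1 through C8, N9, H10, C10 and C15 and the path returns to C1: at the transition state these reacting atoms form a ring of six atoms. The product, `[H]/N=[C:1](\[C:8](C)=[N:9]/[H])[C:15](C)=[CH2:10]`, can be checked atom by atom: C10 is now a methylene end on C15, C15 keeps its other methyl group, and C1 and C8 are neighbours, each doubly bonded to a nitrogen with its hydrogen. C8 keeps the methyl group of acetonitrile.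

The level is ωB97M-V/def2-TZVP on geometries from B3LYP-D3(BJ)/def2-SVP in the gas phase throughout; each barrier is counted from the separated molecules. Temperature 298.15 K; zero-point and thermal terms from a frequency calculation at B3LYP-D3(BJ)/def2-SVP. The first reaction's barrier in kcal/mol: electronic energy 41.0; with zero-point energy 40.3; enthalpy 39.4; free energy (harmonic, 1 atm) 51.6; free energy (low modes after Grimme, 1 M) 50.1.

The second reaction gets the same inspection. One partner is `C=[N:12][C:2]1=[N:5][CH2:4]1`: a three-membered ring of C2, N5 and C4, with a double bond between C2 and N5 and with C4 as a methylene group. On C2 sits N12, itself doubly bonded to a methylene end. The other partner is `N=[C:3]=[O:11]`, isocyanic acid: C3 stands between O11 and a nitrogen with its hydrogen, doubly bonded to each.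

Two bonds form, C3-N12 and C4-O11. Two bonds break. C4-N5 breaks and the three-membered ring opens; N12-C2 breaks and N12 leaves C2 for C3. C3-O11 drops to a single bond. C2-N5, a double bond at the start, is a triple bond at the end. The count can be tested by the same walk: from C3 through N12, C2, N5, C4 and O11 the six changing bonds return to C3, and at the transition state these reacting atoms form a ring of six atoms. The product, `[H]/N=[C:3](\[O:11][CH2:4][C:2]#[N:5])[N:12]=C`, is an open chain: C4 links O11 to C2, C2 and N5 are now a cyano group, and C3 carries O11, N12 and the nitrogen with its hydrogen, with N12 still doubly bonded to its methylene end. Every hydrogen ends on the atom where it started: on C4, on the methylene end at N12, and on the nitrogen beside C3.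

The barrier of the second reaction, kind by kind, in kcal/mol: 40.0 (electronic energy), 41.9 (with zero-point energy), 40.7 (enthalpy), 54.0 (free energy, harmonic, 1 atm), 52.2 (free energy, low modes after Grimme, 1 M). From 1 atm to 1 M both free-energy barriers fall by 1.9 kcal/mol at 298.15 K (RT ln 24.46): in each reaction two molecules become one saddle point. The low modes' treatment after Grimme moves the first reaction's barrier by +0.4 and the second's by +0.1 kcal/mol in the last step, apart from the standard state.

Back to the drawings, with the two inventories next to each other. In both reactions six bonds change, and in both the reacting atoms form a ring of six atoms at the transition state. Each reaction ends in an open chain with an imine nitrogen carrying its hydrogen. The ring of the ketenimine reaction runs through H10. The ring of the second reaction runs through O11 and holds heavy atoms alone. A cyano group goes into the first reaction and is gone at the end; the second reaction starts with none and ends with one. The second reaction opens a three-membered ring; the first reaction has no ring in any drawn molecule. The drawings differ in much else besides. Sort the two reactions by the atoms at their changing bonds: one or more of the bonds that form or break in the first reaction end at a hydrogen atom, in the second reaction none does; both start from two molecules and end as one; the two are paired because their electronic barriers lie within 5.0 kcal/mol, their heavy atoms within three, they share no molecule and are not of one class. In electronic energy the two barriers lie within 1.0 kcal/mol of each other; in free energy (low modes after Grimme, 1 M) the second reaction's is the higher by 2.1 kcal/mol. Zero-point energy gives -2.6, the step to enthalpy +0.3, the step to free energy -1.1 and the last step +0.3 kcal/mol to the first reaction's barrier less the second's: in sum -3.1 kcal/mol, from +1.0 kcal/mol in electronic energy to -2.1 kcal/mol in free energy (low modes after Grimme, 1 M); a plus raises the first reaction's barrier against the second's. Of the four steps zero-point energy moves the gap most; among pairs of this kind (a hydrogen at the changing bonds in one reaction alone; both from two molecules to one) chosen as this one is, computed alike, in which one step leads at all, it is that step in 57 of every 100. Adding zero-point energy moves the first reaction's barrier by -0.7 and the second reaction's by +1.9 kcal/mol: the first reaction's step is the lower.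

C10-H10 sits in the ketenimine partner, on the methyl group whose carbon is bonded to C15. The drawings show ten bonds to hydrogen at the start of the first reaction and five at the start of the second. Above 2,500 cm-1 the first reaction has ten modes in the two separate molecules and nine at the saddle point, the second five and five; in both the first count equals the number of bonds to hydrogen atoms; C10-H10, the one bond to hydrogen that breaks in the first reaction, stands beside one such mode that is missing at its saddle point; the second reaction has no bond to hydrogen that breaks and keeps every such mode. The first reaction's zero-point step has -4.1 from the modes above 2,500 cm-1 and +3.4 kcal/mol from all other modes together, the second's +0.3 and +1.6 kcal/mol: the part of the modes above 2,500 cm-1 is the lower in the first reaction. As in 67 of 100 pairs of this kind, the reaction with a hydrogen among the atoms whose bonds form or break has the lower zero-point step; this share is counted over all pairs of the kind, and asks only which zero-point step is the lower. In the first reaction one stretch of a bond to hydrogen, a mode above 2,500 cm-1, is there in the two separate molecules and not at the saddle point: that of the bond that breaks; its zero-point energy comes off the barrier; the modes above 2,500 cm-1 put 4.4 kcal/mol between the two zero-point steps, and all other modes together close 1.8 kcal/mol of that gap again.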